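The bonds to make and break in `CCOC(=O)[C@@H:1](C(C)C)[C:7](=O)[N:3]=[N+:6]=[N-:4]>>CCOC(=O)[C@@H:1](C(C)C)[N:3]=[C:7]=O.[N:6]#[N:4]` are three: C1-N3 forms, while C1-C7 and N3-N6 break. As drawn, from left to right, this step is a Curtius rearrangement.

Read the drawing atom by atom. C1 carries the ester group and an isopropyl group, and on the left it is joined to the carbonyl carbon C7. C7 holds its oxygen and the nitrogen chain N3, N6, N4. On the right, C1 is bonded to N3, and C7 stays on N3 and keeps its oxygen. C7-N3 rises to a double bond. N6 and N4 leave as a nitrogen molecule, so N6-N4 is drawn double on the left and triple on the right.

As someone who plans syntheses, I want plain numbers for this change. How high is the saddle point that carries it? How much energy separates the two sides? And how far do those numbers differ from one level of theory to the next? The saddle point and the minima on both sides were optimised at B3LYP-D3(BJ)/def2-SVP in gas phase. Every other level here is a single point on those same structures.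

Unless something else is named, an energy here is an electronic energy at B3LYP-D3(BJ)/def2-SVP in the gas phase, and a barrier is counted from the reactant at its lowest located minimum. The calculation gives a barrier in electronic energy above the reactant at its lowest located minimum at B3LYP-D3(BJ)/def2-SVP in the gas phase that comes to 34.4 kcal/mol. For the whole step it has a -47.3 kcal/mol reaction energy in electronic energy between the separate, relaxed molecules of the two sides at B3LYP-D3(BJ)/def2-SVP in the gas phase.

Now keep the functional and swap the basis set. The single point there yields a barrier in electronic energy above the reactant at its lowest located minimum at B3LYP-D3(BJ)/6-31G(d)//B3LYP-D3(BJ)/def2-SVP in the gas phase that comes to 29.7 kcal/mol. Set against B3LYP-D3(BJ)/def2-SVP, B3LYP-D3(BJ)/6-31G(d)//B3LYP-D3(BJ)/def2-SVP lowers the barrier, counted from the reactant at its lowest located minimum, by 4.7 kcal/mol, both in electronic energy in the gas phase. The two sides of the step stand apart by a -48.1 kcal/mol reaction energy in electronic energy between the separate, relaxed molecules of the two sides at B3LYP-D3(BJ)/6-31G(d)//B3LYP-D3(BJ)/def2-SVP in the gas phase.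

Next, keep the basis set of the optimisation and swap the functional. These energies come with a barrier in electronic energy above the reactant at its lowest located minimum at ωB97X-D/def2-SVP//B3LYP-D3(BJ)/def2-SVP in the gas phase that comes to 37.3 kcal/mol. Set against B3LYP-D3(BJ)/def2-SVP, ωB97X-D/def2-SVP//B3LYP-D3(BJ)/def2-SVP raises the barrier, counted from the reactant at its lowest located minimum, by 2.9 kcal/mol, both in electronic energy in the gas phase. For the whole step this single point has a -49.5 kcal/mol reaction energy in electronic energy between the separate, relaxed molecules of the two sides at ωB97X-D/def2-SVP//B3LYP-D3(BJ)/def2-SVP in the gas phase.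

The last single point swaps both functional and basis set. On the same structures it provides a barrier in electronic energy above the reactant at its lowest located minimum at ωB97M-V/def2-TZVP//B3LYP-D3(BJ)/def2-SVP in the gas phase that comes to 26.5 kcal/mol. Set against B3LYP-D3(BJ)/def2-SVP, ωB97M-V/def2-TZVP//B3LYP-D3(BJ)/def2-SVP lowers the barrier, counted from the reactant at its lowest located minimum, by 7.9 kcal/mol, both in electronic energy in the gas phase. The two sides of the step here stand apart by a -56.3 kcal/mol reaction energy in electronic energy between the separate, relaxed molecules of the two sides at ωB97M-V/def2-TZVP//B3LYP-D3(BJ)/def2-SVP in the gas phase.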